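In `[CH:9]#[N+:6][NH-:7].C[C@H](C(F)(F)F)[CH:3]=[O:2]>>C[C@H](C(F)(F)F)[C@@H:3]1[NH:7][N:6]=[CH:9][O:2]1`, C9 and N7, the two ends of the nitrile imine `[CH:9]#[N+:6][NH-:7]`, each carry a single hydrogen, and C3, the carbonyl carbon of the aldehyde `C[C@@H]([CH:3]=[O:2])C(F)(F)F`, carries one hydrogen and a neighbouring carbon that bears a methyl group, a trifluoromethyl group and a hydrogen. The step drawn here, read from left to right, is a 1,3-dipolar cycloaddition of a nitrile imine to a carbonyl group. The nitrile imine is a chain of three heavy atoms: C9 is triple-bonded to N6, N6 is singly bonded to N7, a formal positive charge stands on N6 and a formal negative charge on N7, and the molecule is neutral overall. The aldehyde holds its two reacting atoms in one double bond, C3 to O2, and O2 bears no further substituent. The stereogenic carbon next to C3 lies outside the bonds that change, and it keeps its configuration as drawn. Two bonds form in this step: C9-O2 joins the carbon end of the nitrile imine to the carbonyl oxygen, and N7-C3 joins its nitrogen end to the carbonyl carbon. The C9-N6 bond drops to a double bond, and the O2-C3 bond drops to a single bond. At the saddle point the atoms C9, N6, N7, C3 and O2 form a ring of five. The product `C[C@@H]([C@@H:3]1[NH:7][N:6]=[CH:9][O:2]1)C(F)(F)F` holds a new five-membered ring and neither formal charge; C3 is now a stereogenic centre bearing hydrogen, O2, N7 and the side chain, and N7 keeps its hydrogen. Counted from the separated molecules: electronic energies, gas phase, geometries from B3LYP-D3(BJ)/def2-SVP throughout. From B3LYP-D3(BJ)/def2-SVP to ωB97M-V/def2-TZVP this step's barrier goes from 3.4 kcal/mol to 5.0 kcal/mol: by +1.6 kcal/mol. The 39 steps of its class computed alike show +2.4 kcal/mol in the median for that change, eight of ten between +1.5 kcal/mol and +4.5 kcal/mol: this step lies inside that span. In eight of ten or more of these steps the class's median, added to the barrier at B3LYP-D3(BJ)/def2-SVP, gave the barrier at ωB97M-V/def2-TZVP to within 2.1 kcal/mol: on a next step of the class computed alike allow for that much. For this step the sum is 5.8 kcal/mol and the barrier at ωB97M-V/def2-TZVP 5.0 kcal/mol: 0.8 kcal/mol apart, within the allowance; with nothing added the two barriers lie 1.6 kcal/mol apart; this step is itself among the 39 steps counted.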